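The forecaster's first thought was that the isopropyl carbon would have to change oxygens inside a small ring. I write down what I have. The reactant is `C[O:7][C@@H:9](C)[O:1][CH:3](C)C`. The products are `C[CH:9]=[O:1]` and `C[O:7][CH:3](C)C`. I read the changes off the drawings. C3-O7 forms. C3-O1 breaks. C9-O7 breaks. C9-O1 rises to a double bond. The reacting atoms are C3, O1, C9 and O7, so they close a ring of four atoms.

Now the reasoning that came from the structures alone. The forecaster reasoned that the leaving oxygen and the incoming oxygen would meet C3 from the same side at a small angle. It reasoned that a saturated carbon should take such an approach badly. With nothing around to stabilise charge, the forecaster expected a very high barrier. The forecaster thought that a secondary C3 could carry cationic character, and it expected this to bring the barrier somewhat below that of a methyl shift. The forecaster pictured something like an isopropyl cation between two oxygens. The migrating carbon should then lie far from both oxygens, so the forecaster expected C3-O7 to be long at the saddle point. On C9-O7 the forecaster argued that O7 would become a good leaving group only once it begins to be alkylated. That bond should therefore be moderately stretched. With one bond substantially broken, one partly formed and one partly stretched, the forecaster judged that the transition state would be central.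

I commit to that and turn to the calculation.

The energies are electronic energies at B3LYP-D3/TZVP in the gas phase, each side as the set optimised it, each molecule on its own: the energies and the saddle point come from the RGD1 data set, which assigned the saddle point to this reaction with a trained classifier and reports no path followed from it at a DFT level. Ours are the bond orders (Wiberg, IAO basis) and the IAO charges, at B3LYP-D3(BJ)/def2-SVP on the set's geometries.

I take the geometry before anything else. The bond that forms comes out of the optimised saddle point with a C3-O7 distance of 2.14 Å at the transition state. On this length, the forecast of 2.20 Å for C3-O7 is 0.06 Å longer than the calculated value and counts as a hit. I move to the other bond of C3. The comparison is plain: C3-O1 at the transition state, 2.32 Å, is longer than C3-O7, 2.14 Å. Next I look at the acetal carbon, where the computed structure has a C9-O7 distance of 1.55 Å at the transition state. For this bond the forecast of 1.75 Å for C9-O7 is 0.20 Å longer than the calculated value.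

How far has each bond come in bond order? I go through them one at a time. C3-O1 has made 70% of its change in bond order. C3-O7 has made 33% of its change in bond order, and C9-O7 has made 26% of its change in bond order. The bond to the future carbonyl oxygen shows a C9-O1 bond order of 1.28. On average the three forming and breaking bonds stand at 43% of their change in bond order. Where the saddle point stands between the two sides is the next question, and the blind forecast that the transition state would be central holds: the transition state is central.

Now the energies. The two sides differ by an 8.9 kcal/mol reaction energy. For the back reaction I note a 57.5 kcal/mol reverse barrier above the separate products. The forward climb is a barrier above the reactant that comes to 66.4 kcal/mol. The blind forecast of 80.0 kcal/mol for the barrier lies 13.6 kcal/mol over the calculated value.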